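`CC(C)C/[C:9]([C:3](C)=[O:2])=[C:6](\C)[CH3:8]`

Start with the atoms that react. The carbonyl carbon C3 carries O2 and a methyl group, and it is bonded to C9. C9 carries an isobutyl group and is joined by a double bond to C6. C6 carries two methyl groups. The carbon of one of them is C8, and H8 is one of its hydrogens.

The reaction as drawn is `CC(C)C/[C:9]([C:3](C)=[O:2])=[C:6](\C)[CH3:8]>>CC(C)C/[C:9](=[C:3](\C)[OH:2])[C:6](C)=[CH2:8]`

What has to change? H8 moves from carbon to oxygen: H8-O2 forms and H8-C8 breaks. C8-C6 rises to a double bond, and so does C9-C3. C6-C9 drops to a single bond, and C3-O2 does too.

The step drawn here, read from left to right, is a [1,5] sigmatropic shift of hydrogen from a methyl group, cis to the carbonyl group, to the oxygen of an enone or enal, giving a dienol.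

On which structures do the energies stand? The saddle point and the minima on both sides were optimised at B3LYP-D3(BJ)/def2-SVP, and every other level here is a single point on those geometries. The setting, unless another is named: electronic energy, B3LYP-D3(BJ)/def2-SVP, the gas phase; a barrier is measured from the reactant at its lowest located minimum.

What does the dispersion term do to the barrier? At B3LYP-D3(BJ)/def2-SVP, in electronic energy, the D3(BJ) dispersion term moves the barrier, counted from the reactant at its lowest located minimum, by 0.2 kcal/mol, which counts as about the same.

What changes with the basis set alone? Set against B3LYP-D3(BJ)/def2-SVP, B3LYP-D3(BJ)/def2-TZVP//B3LYP-D3(BJ)/def2-SVP raises the barrier, counted from the reactant at its lowest located minimum, by 1.4 kcal/mol, both in electronic energy in the gas phase.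

And with another functional? Two further functionals remain, and the first of them comes on two basis sets. Set against B3LYP-D3(BJ)/def2-SVP, M06-2X/6-31G(d)//B3LYP-D3(BJ)/def2-SVP raises the barrier, counted from the reactant at its lowest located minimum, by 5.8 kcal/mol, both in electronic energy in the gas phase. The second basis set comes next for that functional. Set against B3LYP-D3(BJ)/def2-SVP, M06-2X/def2-TZVP//B3LYP-D3(BJ)/def2-SVP raises the barrier, counted from the reactant at its lowest located minimum, by 3.1 kcal/mol, both in electronic energy in the gas phase. One more functional closes the series. Set against B3LYP-D3(BJ)/def2-SVP, ωB97X-D/def2-TZVP//B3LYP-D3(BJ)/def2-SVP raises the barrier, counted from the reactant at its lowest located minimum, by 3.3 kcal/mol, both in electronic energy in the gas phase.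

With the shifts settled, how high is the barrier itself at each level? One set of structures, the saddle point and the minima on both sides as optimised at B3LYP-D3(BJ)/def2-SVP, gives a barrier in electronic energy above the reactant at its lowest located minimum in the gas phase of 26.6 kcal/mol at B3LYP-D3(BJ)/def2-SVP, 26.4 kcal/mol at B3LYP/def2-SVP, 28.0 kcal/mol at B3LYP-D3(BJ)/def2-TZVP, 32.4 kcal/mol at M06-2X/6-31G(d), 29.7 kcal/mol at M06-2X/def2-TZVP and 29.9 kcal/mol at ωB97X-D/def2-TZVP.

What separates the two ends of the step, the ketone on the left and the dienol on the right? The calculation assigns the step a reaction energy between the reactant and the product, each at its lowest located minimum, in electronic energy at B3LYP-D3(BJ)/def2-SVP in the gas phase that comes to 10.7 kcal/mol. Beside it stands a reaction energy between the reactant and the product, each at its lowest located minimum, in electronic energy at B3LYP/def2-SVP//B3LYP-D3(BJ)/def2-SVP in the gas phase that comes to 10.8 kcal/mol. Next comes a reaction energy between the reactant and the product, each at its lowest located minimum, in electronic energy at B3LYP-D3(BJ)/def2-TZVP//B3LYP-D3(BJ)/def2-SVP in the gas phase that comes to 10.2 kcal/mol. The two remaining basis-set entries are a reaction energy between the reactant and the product, each at its lowest located minimum, in electronic energy at M06-2X/6-31G(d)//B3LYP-D3(BJ)/def2-SVP in the gas phase that comes to 13.2 kcal/mol and a reaction energy between the reactant and the product, each at its lowest located minimum, in electronic energy at M06-2X/def2-TZVP//B3LYP-D3(BJ)/def2-SVP in the gas phase that comes to 8.5 kcal/mol. The series closes with a reaction energy between the reactant and the product, each at its lowest located minimum, in electronic energy at ωB97X-D/def2-TZVP//B3LYP-D3(BJ)/def2-SVP in the gas phase that comes to 10.9 kcal/mol.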